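Question: starting from the two molecules drawn, follow the step along its path and say where its transition state lies and how high it stands.

The reaction as drawn is `COC(=O)C[N+:7](=[CH2:4])[O-:2].CO/[CH:5]=[CH:8]/C#N>>COC(=O)C[N:7]1[CH2:4][C@H:8](C#N)[C@@H:5](OC)[O:2]1`.

As drawn, from left to right, this step is a 1,3-dipolar cycloaddition of a nitrone to an alkene.

In the nitrone, N7 carries the formal positive charge and O2, bonded to it, carries the formal negative charge. N7 is joined by a double bond to C4, a methylene end, and by a single bond to a second methylene group, which bears the methyl ester. The ester group therefore sits one carbon away from N7 and is drawn unchanged on both sides of the arrow.

In the alkene, C5 and C8 are joined by a double bond. C5 carries the methoxy group and C8 carries the cyano group, and the double bond is drawn with these two groups on opposite sides. Each of these two carbons also holds one hydrogen.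

On the right of the arrow, the product has a ring of five atoms: N7, C4, C8, C5 and O2. Reading around that ring, C4 is bonded to C8 and C5 is bonded to O2, so C4-C8 forms and O2-C5 forms. C4-N7 drops to a single bond, and C8-C5 drops to a single bond. The formal charges on N7 and O2 are gone from the drawing. In the ring the cyano group stands on C8, next to C4, and the methoxy group stands on C5, next to O2. The methylene group with the ester stays on N7, and C8 and C5 are drawn as stereocentres.

From here on, unless the sentence names something else, read every energy as electronic energy at B3LYP-D3(BJ)/def2-SVP in the gas phase and every barrier as measured from the complex of the two partners. Likewise, bond orders are Wiberg bond orders in the IAO basis and charges are IAO charges.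

The atoms to watch are C4 and C8, and O2 and C5, and in the calculation once 2% of the stretch of the path in which the bonds change lies behind, the electronic energy at B3LYP-D3(BJ)/def2-SVP in the gas phase has come to 3.5 kcal/mol above the complex of the two partners; C4-C8 measures 2.73 Å (bond order 0.06), O2-C5 measures 2.45 Å (0.08).

Where does the transition state lie on that stretch? 47% of the stretch of the path in which the bonds change lies before the transition state.

How high does it stand? The calculation finds a 12.8 kcal/mol barrier at B3LYP-D3(BJ)/def2-SVP in the gas phase, in electronic energy, above the complex of the two partners. Beside it stands a 15.2 kcal/mol barrier at ωB97M-V/def2-TZVP//B3LYP-D3(BJ)/def2-SVP in the gas phase, in electronic energy, above the complex of the two partners.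

At the transition state the reacting atoms form a ring of five atoms, and its shape is exo, with the cyano group as the reference group.

How far have the forming bonds come at this saddle point? At the transition state the two forming bonds stand, on average, at 38% of their change in bond order; under 40% counts as early and over 60% as late, so it is early; the per cent of the stretch measures something else, the place on the way.

The path has a single stage.

The bonds to look at again are C4-C8 and O2-C5: once 76% of the stretch of the path in which the bonds change lies behind, the electronic energy at B3LYP-D3(BJ)/def2-SVP in the gas phase has come to 1.6 kcal/mol above the complex of the two partners; C4-C8 measures 1.87 Å (bond order 0.75), O2-C5 measures 1.76 Å (0.68).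

The point at 76% of that stretch is not the path's end: its energy stands 23.8 kcal/mol above the minimum at the product end of the path.

The step has a reaction energy of -22.2 kcal/mol at B3LYP-D3(BJ)/def2-SVP in the gas phase, in electronic energy, between the minima at the two ends of the path.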